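`O=[S@:8](c1ccco1)[O:5][CH2:7][C:2](Cl)=[CH2:4]`

Notes for later: one step, one saddle point, several levels. Start with the drawing. S8 carries a furan ring, attached through the carbon next to the ring oxygen, plus a doubly bonded oxygen and O5. O5 leads through the methylene C7 to C2, and C2 bears a chlorine and a double bond to the methylene end C4. So the allyl chain hangs on sulfur through oxygen, with the chlorine on its middle carbon.

The step as drawn: `O=[S@:8](c1ccco1)[O:5][CH2:7][C:2](Cl)=[CH2:4]>>O=[S:8](c1ccco1)([CH2:4][C:2](Cl)=[CH2:7])=[O:5]`. The step drawn here, read from left to right, is a [2,3] rearrangement of an allyl sulfinate to an allyl sulfone. Reading across the arrow, C4-S8 is the new bond and C7-O5 breaks. C4-C2 drops to a single bond, while C2-C7 rises to a double bond and O5-S8 rises to a double bond. The chlorine stays on C2, and the furan ring is drawn alike on both sides. The product has S8 with two doubly bonded oxygens, the furan ring and C4. At the saddle point the reacting atoms S8, O5, C7, C2 and C4 form a ring of five atoms.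

The saddle point and the minima on both sides were optimised at B3LYP-D3(BJ)/def2-SVP, in the gas phase; every other level below is a single point on those geometries. Two things are open. How high is the barrier at each level, and how far does it differ from the number at the geometry's own level? What does each level give for the reaction energy?

Unless something else is named, barriers are counted from the reactant at its lowest located minimum and given in electronic energy, in the gas phase, at B3LYP-D3(BJ)/def2-SVP. The reference comes from the geometry's own level, where the calculation finds a 38.9 kcal/mol barrier above the reactant at its lowest located minimum, in electronic energy at B3LYP-D3(BJ)/def2-SVP in the gas phase. Its counterpart for the two ends of the step is a 4.1 kcal/mol reaction energy between the reactant and the product, each at its lowest located minimum, in electronic energy at B3LYP-D3(BJ)/def2-SVP in the gas phase.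

Now the other levels, by name. For the saddle point, the first set of single points has a 35.1 kcal/mol barrier above the reactant at its lowest located minimum, in electronic energy at B3LYP/6-31G(d)//B3LYP-D3(BJ)/def2-SVP in the gas phase. For the two ends it has a 1.1 kcal/mol reaction energy between the reactant and the product, each at its lowest located minimum, in electronic energy at B3LYP/6-31G(d)//B3LYP-D3(BJ)/def2-SVP in the gas phase. With B3LYP-D3(BJ)/def2-SVP as the reference, B3LYP/6-31G(d)//B3LYP-D3(BJ)/def2-SVP gives a barrier, counted from the reactant at its lowest located minimum, that is 3.8 kcal/mol lower, in electronic energy in the gas phase.

Then the saddle point comes with a 40.2 kcal/mol barrier above the reactant at its lowest located minimum, in electronic energy at PBE0-D3(BJ)/def2-SVP//B3LYP-D3(BJ)/def2-SVP in the gas phase. The two ends come with a 0.4 kcal/mol reaction energy between the reactant and the product, each at its lowest located minimum, in electronic energy at PBE0-D3(BJ)/def2-SVP//B3LYP-D3(BJ)/def2-SVP in the gas phase. With B3LYP-D3(BJ)/def2-SVP as the reference, PBE0-D3(BJ)/def2-SVP//B3LYP-D3(BJ)/def2-SVP gives a barrier, counted from the reactant at its lowest located minimum, that is 1.3 kcal/mol higher, in electronic energy in the gas phase.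

Finally, the single points yield a 40.9 kcal/mol barrier above the reactant at its lowest located minimum, in electronic energy at M06-2X/def2-TZVP//B3LYP-D3(BJ)/def2-SVP in the gas phase. The ends of the step stand at a -7.4 kcal/mol reaction energy between the reactant and the product, each at its lowest located minimum, in electronic energy at M06-2X/def2-TZVP//B3LYP-D3(BJ)/def2-SVP in the gas phase. With B3LYP-D3(BJ)/def2-SVP as the reference, M06-2X/def2-TZVP//B3LYP-D3(BJ)/def2-SVP gives a barrier, counted from the reactant at its lowest located minimum, that is 2.0 kcal/mol higher, in electronic energy in the gas phase.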